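How high is the barrier for the step `CCO[C:6]1=[CH:4][C@@:8](C)([C:2](C)=O)[CH:3]=[CH:5]1>>CCO[C:6]1=[CH:5][CH:3]=[C:8](C)[C@@H:4]1[C:2](C)=O`, and what does its transition state look like?

On seeing only the drawings, the forecaster pictured one transition state with the acetyl carbon C2 bridging C4 and C8. Let us read the drawing together, atom by atom, and then return to that thought. The ring has five carbons: C6, C4, C8, C3 and C5. On the left, C8 carries a methyl group and the acetyl group, which makes four carbon neighbours, and the ring double bonds are C6-C4 and C3-C5. On the right, the acetyl group sits on C4, and C8 has three carbon neighbours. The methyl group stays on C8 and the ethoxy group stays on C6 in both drawings. So C2-C4 forms and C2-C8 breaks. C8-C3 and C6-C5 rise to double bonds, while C4-C6 and C5-C3 drop to single bonds.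

Now back to the bridge. The forecaster reasoned that C2 would be held roughly symmetrically over the edge between C4 and C8. The forecaster argued that the ethoxy group on C6 would push electron density onto C4, which should make C4 the nucleophilic end that attacks C2. The acetyl carbonyl was expected to accept negative character as the bridge took shape. A partly polarized transition state of that kind should cost less than moving an alkyl group. The forecaster also thought that the product would be more stable, with a quaternary carbon given up and, it mistakenly supposed, a conjugated diene gained; the reactant's diene is already conjugated, and the step only moves it. The forecaster judged that the barrier would lie well below that of an unassisted alkyl migration, and it guessed a single figure for it. With a downhill step and an intrinsically symmetric bridge, the transition state should sit near the middle, so the forecaster called it central. The forecaster expected both C2-C8 and C2-C4 to be stretched at that point, and it expected the breaking bond to be slightly shorter than the forming one. It guessed a figure for each.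

Now we go through the calculation one question at a time. Two facts about the step come ahead of the energies.

The step drawn here, read from left to right, is a [1,5]-sigmatropic shift of an acyl group around a cyclopentadiene ring.

The path runs in one stage.

For the energies we need a convention: unless something else is named, barriers are counted from the reactant at its lowest located minimum and given in free energy (harmonic, 1 M), in the gas phase, at ωB97M-V/def2-TZVP//B3LYP-D3(BJ)/def2-SVP. For the step as a whole the calculation gives a reaction energy of -1.9 kcal/mol between the reactant and the product, each at its lowest located minimum, in free energy (harmonic, 1 M) at ωB97M-V/def2-TZVP//B3LYP-D3(BJ)/def2-SVP in the gas phase. The height you asked about comes out as a barrier of 32.1 kcal/mol above the reactant at its lowest located minimum, in free energy (harmonic, 1 M) at ωB97M-V/def2-TZVP//B3LYP-D3(BJ)/def2-SVP in the gas phase. The blind forecast of 30.0 kcal/mol for the barrier in free energy (harmonic, 1 M) above the reactant at its lowest located minimum at ωB97M-V/def2-TZVP//B3LYP-D3(BJ)/def2-SVP in the gas phase proved 2.1 kcal/mol too low.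

Next come the lengths, and the bond that breaks is a good place to begin. The path takes us from a C2-C8 distance of 1.55 Å at the reactant end of the path to a C2-C8 distance of 1.91 Å at the transition state. The forecast of 1.95 Å for C2-C8 proved 0.04 Å too long, which counts as a hit. On the other side of C2, the path offers a C2-C4 distance of 1.54 Å at the product end of the path and a C2-C4 distance of 1.90 Å at the transition state. The forecast of 2.15 Å for C2-C4 proved 0.25 Å too long. Set side by side, C2-C4 at the transition state, 1.90 Å, and C2-C8, 1.91 Å, are about the same.

That leaves the look of the transition state, and one more measure helps with it: by bond order is meant the Wiberg bond order in the IAO basis, by charge the IAO charge, at B3LYP-D3(BJ)/def2-SVP. The saddle point has C2-C4 with a bond order of 0.43 at the transition state and C2-C8 with a bond order of 0.44. Around the ring it has C8-C3 with a bond order of 1.30 and C6-C5 with a bond order of 1.33. The ring also has C4-C6 with a bond order of 1.29 and C5-C3 with a bond order of 1.47. Measured between the two ends of the path, C2-C4 has covered 45% of the way to its product bond order, and C2-C8 has covered 53% of the way to its product bond order. On average the two forming and breaking bonds stand at 49% of their change in bond order. The blind forecast that the transition state would be central holds: this is a central transition state.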